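Two bonds have to break in `COC(=O)[C:8]1=[C:7](C(F)(F)F)[N:3](C)[C:5](=[O:6])[C:1]1=O>>COC(=O)[C:8](/[C:7](C(F)(F)F)=[N:3]/C)=[C:1]=O.[C-:5]#[O+:6]`: N3-C5 and C5-C1. No pair of unbonded atoms gets a new bond. The ring of `COC(=O)[C:8]1=[C:7](C(F)(F)F)[N:3](C)[C:5](=[O:6])[C:1]1=O` has five atoms. Walk round it from C1: C5, N3, C7, C8, and back to C1. C5 carries O6 and is tied to the ring by just those two bonds, so cutting both lets it leave with O6 as `[C-]#[O+]`.

What stays behind is the open chain `C/[N:3]=[C:7](/[C:8](=[C:1]=O)C(=O)OC)C(F)(F)F`. N3 keeps its methyl group, C7 keeps the trifluoromethyl group, and N3-C7 rises to a double bond. C8 keeps the ester group. C8-C7 drops to a single bond and C1-C8 rises to a double bond, with C1 still holding its own oxygen, while in the piece that leaves, C5-O6 rises to a triple bond.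

The step drawn here, read from left to right, is a loss of carbon monoxide from a pyrrole-2,3-dione to an imidoylketene.

Open points for later me: how high is the saddle point, from where is that height counted, and how far does the number move when the level changes on the same geometries?

One convention for everything below: read every energy as electronic energy at ωB97M-V/def2-TZVP on geometries from B3LYP-D3(BJ)/def2-SVP in the gas phase unless the sentence names something else, and every barrier as measured from the reactant at its lowest located minimum.

For the height itself, the calculation finds a barrier above the reactant at its lowest located minimum, in electronic energy at ωB97M-V/def2-TZVP//B3LYP-D3(BJ)/def2-SVP in the gas phase that comes to 41.1 kcal/mol.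

Now the zero. The reactant here is one molecule, so the count involves a single species. The minimum at the reactant end of the path is a starting point of its own, and from there the step shows a barrier above the minimum at the reactant end of the path, in electronic energy at ωB97M-V/def2-TZVP//B3LYP-D3(BJ)/def2-SVP in the gas phase that comes to 41.1 kcal/mol.

Next, the level, with the structures left alone. With the saddle point and the minima on both sides kept as optimised at B3LYP-D3(BJ)/def2-SVP, the barrier in electronic energy above the reactant at its lowest located minimum in the gas phase comes to 43.3 kcal/mol at B3LYP-D3(BJ)/def2-SVP, 38.6 kcal/mol at B3LYP-D3(BJ)/def2-TZVP, 39.6 kcal/mol at M06-2X/6-311+G(d,p), 44.9 kcal/mol at ωB97X-D/def2-TZVP and 41.1 kcal/mol at ωB97M-V/def2-TZVP.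

Each of these can also be read against the geometry's own level. Take the same functional with the bigger basis: in electronic energy in the gas phase, the change from B3LYP-D3(BJ)/def2-SVP to B3LYP-D3(BJ)/def2-TZVP//B3LYP-D3(BJ)/def2-SVP lowers the barrier, counted from the reactant at its lowest located minimum, by 4.7 kcal/mol. Then the Minnesota functional: in electronic energy in the gas phase, the change from B3LYP-D3(BJ)/def2-SVP to M06-2X/6-311+G(d,p)//B3LYP-D3(BJ)/def2-SVP lowers the barrier, counted from the reactant at its lowest located minimum, by 3.7 kcal/mol. The remaining comparison goes the other way in sign: in electronic energy in the gas phase, the change from B3LYP-D3(BJ)/def2-SVP to ωB97X-D/def2-TZVP//B3LYP-D3(BJ)/def2-SVP raises the barrier, counted from the reactant at its lowest located minimum, by 1.6 kcal/mol.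

Last, where the step leads. The step has a 31.3 kcal/mol reaction energy between the minima at the two ends of the path, in electronic energy at B3LYP-D3(BJ)/def2-SVP in the gas phase. The calculation gives a 22.3 kcal/mol reaction energy between the minima at the two ends of the path, in electronic energy at ωB97M-V/def2-TZVP//B3LYP-D3(BJ)/def2-SVP in the gas phase.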